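The bonds that change stand in `C[C@@H:4]1[CH:3]=[C:1](c2ccccc2F)[CH2:6][C:2]1=[O:8]>>C/[CH:4]=[CH:3]/[C:1](c1ccccc1F)=[CH2:6].[C-:2]#[O+:8]`: C4-C2 and C6-C2 break, and C2 departs with O8 still attached. Within the carbon chain that stays behind, C4-C3 rises to a double bond, C1-C6 rises to a double bond, and C3-C1 drops to a single bond. C2-O8 goes from the double bond of the ketone to the triple bond drawn for the departing molecule. The step drawn here, read from left to right, is a cheletropic loss of carbon monoxide from a cyclic ketone to a diene.

The reactant, `C[C@@H:4]1[CH:3]=[C:1](c2ccccc2F)[CH2:6][C:2]1=[O:8]`, is a ketone whose ring holds five atoms, all of them carbon. Going round that ring from the carbonyl carbon C2, one meets C4, C3, C1 and C6, and then C2 again. C2 carries O8 and bears no hydrogen, and its two ring neighbours are the carbons whose bonds to it break. These two neighbours differ as drawn. C4 is a stereocentre with a methyl group and one hydrogen on it, and it is also bonded to C3. C6 is a methylene group, with two hydrogens, lying between C2 and C1. The ring double bond joins C3, which carries one hydrogen, to C1, which carries the aryl group. That group is a phenyl ring with a fluorine on the carbon next to the one attached to C1. The methyl group therefore stands directly on one end of a breaking bond, C4-C2, while the aryl group stands on C1, next to C6 at the other breaking bond.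

The two products are `[CH2:6]=[C:1](/[CH:3]=[CH:4]/C)c1ccccc1F` and `[C-:2]#[O+:8]`. The first is the diene, whose four-carbon backbone runs C4, C3, C1, C6. Its C4 end carries the methyl group and one hydrogen, and its C6 end is a plain methylene. The aryl group sits on the inner carbon C1. The C4-C3 double bond is drawn trans, with the methyl group and C1 on opposite sides, and C4 is a stereocentre in the reactant alone. Every hydrogen stays on the carbon that carried it in the ketone. The second product is carbon monoxide, made of C2 and O8. One molecule thus becomes two.

A bond's progress is the share made of its change in Wiberg bond order from end to end of the path; the energies, electronic, in the gas phase, at B3LYP-D3(BJ)/def2-SVP, count from the minimum at the reactant end of the path. 53.9 kcal/mol is the barrier, +30.4 kcal/mol the reaction energy. The saddle point has C4-C2 at 2.20 Å (bond order 0.36) and C6-C2 at 2.03 Å (bond order 0.46). The 333 steps of its class, computed alike, have a median of 58% for how far the two breaking bonds have come at the saddle point, and eight of ten lie between 56% and 60%; here it is 58% on the mean: this step lies inside that span. Cut in two at their median reaction energy, +28.4 kcal/mol, these steps stand so: the less uphill half has its saddle points at a median of 57%, the other half at 58%: within a point of each other: in this class the two halves do not part; this step is of the more uphill half. Three classes, computed alike and ordered by their median reaction energies, each with that median and, behind it, the median of how far the bonds have come at its saddle points: 149 steps of the kind a 1,3-dipolar cycloaddition of a nitrile imine to an alkyne: -107.9 kcal/mol, 15%; 97 steps of the kind a transfer of two hydrogens from an amine borane to a carbonyl group: -15.3 kcal/mol, 38%; this step's own class, 333 steps: +28.4 kcal/mol, 58%. Eight of ten or more of the steps of this step's class keep within 2 points of its median; allow for as much on a next step of the class. B3LYP-D3(BJ)/def2-SVP puts this step's reaction energy too high: on the same geometries ωB97M-V/def2-TZVP gives +25.3 kcal/mol. At ωB97M-V/def2-TZVP the median reaction energy for this step's class would be about +24 kcal/mol in place of +28.4 kcal/mol.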